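`COC(=O)[N-:3][N+:7](C)=[CH2:5].C[C:6](C=O)=[CH2:4]`

Two bonds have to be made, C5-C6 and N3-C4, in `COC(=O)[N-:3][N+:7](C)=[CH2:5].C[C:6](C=O)=[CH2:4]>>COC(=O)[N:3]1[N:7](C)[CH2:5][C@:6](C)(C=O)[CH2:4]1`.

The step drawn here, read from left to right, is a 1,3-dipolar cycloaddition of an azomethine imine to an alkene.

On the left stands the azomethine imine, a chain of three atoms: N3, N7 and C5. N3 carries the formal negative charge and a methoxycarbonyl group. N7 carries the formal positive charge and a methyl group, and it is double-bonded to the methylene carbon C5. The alkene partner is an aldehyde. Its double bond joins the methylene end C4 to C6, and C6 bears a methyl group and a formyl group.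

On the right stands one neutral molecule with a five-membered ring, which runs N3, N7, C5, C6, C4 and back to N3. The new bond from N3 reaches the unsubstituted end of the alkene, C4, and the new bond from C5 reaches the substituted carbon, C6. C5-N7 drops to a single bond, and C6-C4 drops to a single bond. N7 ends with three single bonds, to N3, C5 and its methyl group. C6 ends with four different neighbours, C4, C5, a methyl group and a formyl group, and the drawing gives it one fixed configuration.

Each reaction energy is taken between the separate, relaxed molecules of the two sides; one set of geometries, optimised at B3LYP-D3(BJ)/def2-SVP, serves both levels; all energies are electronic energies in the gas phase.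

This step's reaction energy reads -35.7 kcal/mol at B3LYP/def2-SVP and -44.1 kcal/mol at B3LYP-D3(BJ)/def2-SVP; that is a shift of -8.4 kcal/mol.

Over 238 counted steps of this class, the median shift is -8.8 kcal/mol and eight of ten fall between -10.7 kcal/mol and -7.3 kcal/mol; among those counted, this step lies inside that span.

With a further step of this class in hand, take 8.8 kcal/mol off its reaction energy at B3LYP/def2-SVP to estimate the one at B3LYP-D3(BJ)/def2-SVP, give or take 1.9 kcal/mol (how far that span reaches from its median); such a margin covers the move from one level to the other and says nothing of the error left at the second.

Applied to this step, the rule turns -35.7 kcal/mol into -44.5 kcal/mol (less 8.8 kcal/mol); the calculation at B3LYP-D3(BJ)/def2-SVP has -44.1 kcal/mol; the difference, 0.4 kcal/mol, is inside the margin.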